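On the left of `CC[C:4]([CH:7]=[CH2:6])=[CH2:9].O=C[C:3](F)=[CH2:8]>>CC[C:4]1=[CH:7][CH2:6][C@:3](F)(C=O)[CH2:8][CH2:9]1`, C3 carries a fluorine atom and a formyl group and is double-bonded to C8, a bare methylene end. In the other molecule, C4 carries the ethyl group. C9 is the methylene end on C4, C7 is the inner carbon with one hydrogen, and C6 is the methylene end on C7.

Reading across the arrow: C6-C3 forms and C9-C8 forms, so two new bonds close a six-membered ring in the product. C7-C4 rises to a double bond. C6-C7 drops to a single bond, C4-C9 drops to a single bond, and C3-C8 drops to a single bond. Fluorine and formyl both end up on the ring carbon C3, and the ethyl group stays on C4.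

The step drawn here, read from left to right, is a Diels-Alder reaction.

At the saddle point the reacting atoms form a ring of six atoms; the transition state is endo, with formyl as the reference group, and s-cis. The saddle point and the minima on both sides were optimised at B3LYP-D3(BJ)/def2-SVP, and every other level in these notes is a single point on those structures.

Open questions for me: how high is the barrier on these structures, what is the reaction energy, and how far do those numbers differ from level to level?

The level is B3LYP-D3(BJ)/def2-SVP in the gas phase, the energies are given in electronic energy and a barrier is counted from the separated molecules, unless something else is named.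

The calculation starts me off with a barrier of 7.0 kcal/mol at B3LYP-D3(BJ)/def2-SVP in the gas phase, in electronic energy, above the separated molecules. The step as a whole comes with a -48.4 kcal/mol reaction energy at B3LYP-D3(BJ)/def2-SVP in the gas phase, in electronic energy, between the separate, relaxed molecules of the two sides.

Next, one basis set and two levels: B3LYP/6-31G(d) and B3LYP-D3(BJ)/6-31G(d). What do the same structures give with this pair?

The first of the two has a barrier of 15.8 kcal/mol at B3LYP/6-31G(d)//B3LYP-D3(BJ)/def2-SVP in the gas phase, in electronic energy, above the separated molecules. Across the whole step it has a -41.9 kcal/mol reaction energy at B3LYP/6-31G(d)//B3LYP-D3(BJ)/def2-SVP in the gas phase, in electronic energy, between the separate, relaxed molecules of the two sides. As for the shift, going from B3LYP-D3(BJ)/def2-SVP to B3LYP/6-31G(d)//B3LYP-D3(BJ)/def2-SVP, in electronic energy in the gas phase, raises the barrier, counted from the separated molecules, by 8.8 kcal/mol.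

The second of the pair comes out with a barrier of 6.4 kcal/mol at B3LYP-D3(BJ)/6-31G(d)//B3LYP-D3(BJ)/def2-SVP in the gas phase, in electronic energy, above the separated molecules. Its number for the whole step is a -48.6 kcal/mol reaction energy at B3LYP-D3(BJ)/6-31G(d)//B3LYP-D3(BJ)/def2-SVP in the gas phase, in electronic energy, between the separate, relaxed molecules of the two sides. Checking the shift, going from B3LYP-D3(BJ)/def2-SVP to B3LYP-D3(BJ)/6-31G(d)//B3LYP-D3(BJ)/def2-SVP, in electronic energy in the gas phase, moves the barrier, counted from the separated molecules, by 0.6 kcal/mol: the two values count as about the same.

Then one functional with two basis sets: M06-2X/6-311+G(d,p) and M06-2X/def2-TZVP. What does this pair say about the same saddle point?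

The first entry here is a barrier of 13.0 kcal/mol at M06-2X/6-311+G(d,p)//B3LYP-D3(BJ)/def2-SVP in the gas phase, in electronic energy, above the separated molecules. Beside it stands a -50.5 kcal/mol reaction energy at M06-2X/6-311+G(d,p)//B3LYP-D3(BJ)/def2-SVP in the gas phase, in electronic energy, between the separate, relaxed molecules of the two sides. On the shift, going from B3LYP-D3(BJ)/def2-SVP to M06-2X/6-311+G(d,p)//B3LYP-D3(BJ)/def2-SVP, in electronic energy in the gas phase, raises the barrier, counted from the separated molecules, by 6.0 kcal/mol.

With the second basis set the calculation has a barrier of 15.0 kcal/mol at M06-2X/def2-TZVP//B3LYP-D3(BJ)/def2-SVP in the gas phase, in electronic energy, above the separated molecules. For the whole step there is a -48.2 kcal/mol reaction energy at M06-2X/def2-TZVP//B3LYP-D3(BJ)/def2-SVP in the gas phase, in electronic energy, between the separate, relaxed molecules of the two sides. Again the shift: going from B3LYP-D3(BJ)/def2-SVP to M06-2X/def2-TZVP//B3LYP-D3(BJ)/def2-SVP, in electronic energy in the gas phase, raises the barrier, counted from the separated molecules, by 8.0 kcal/mol.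

The remaining level is ωB97X-D/def2-SVP. What does it give on these structures?

Its entry is a barrier of 11.9 kcal/mol at ωB97X-D/def2-SVP//B3LYP-D3(BJ)/def2-SVP in the gas phase, in electronic energy, above the separated molecules. For the whole step it has a -55.8 kcal/mol reaction energy at ωB97X-D/def2-SVP//B3LYP-D3(BJ)/def2-SVP in the gas phase, in electronic energy, between the separate, relaxed molecules of the two sides. And the shift: going from B3LYP-D3(BJ)/def2-SVP to ωB97X-D/def2-SVP//B3LYP-D3(BJ)/def2-SVP, in electronic energy in the gas phase, raises the barrier, counted from the separated molecules, by 4.9 kcal/mol.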